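How far along its path does the saddle point of this step lie, and where does that stand among steps of its own kind?

Let us start from the drawing, `F[C:5]F.CC(=O)c1ccc([C:6]#[C:7]C(F)(F)F)cc1>>CC(=O)c1ccc([C:6]2=[C:7](C(F)(F)F)[C:5]2(F)F)cc1`, and go through what sits on each reacting atom. C5 is the central carbon of the small molecule `F[C]F`: it carries two fluorine atoms, and those two atoms are its only neighbours. The other molecule, `CC(=O)c1ccc([C:6]#[C:7]C(F)(F)F)cc1`, holds the triple bond between C6 and C7. C6 bears a benzene ring directly, and that ring carries an acetyl group at the ring position opposite the one joined to C6. C7 bears a trifluoromethyl group, with its three fluorine atoms on the carbon next to C7. Neither C6 nor C7 carries a hydrogen atom. Read the two ends of the triple bond side by side: one has the benzene ring and the other has the trifluoromethyl group, so the two carbons carry different groups.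

As drawn, from left to right, this step is an addition of a singlet carbene to an alkyne (a cyclopropene forms).

Now follow the atoms from left to right. C5 is joined to both ends of the triple bond: C5-C6 forms, and C5-C7 forms. C6-C7 drops from a triple to a double bond, and the same two carbons stay joined. Two molecules on the left become one molecule on the right, and every atom of the left side appears in it.

The product, `CC(=O)c1ccc([C:6]2=[C:7](C(F)(F)F)[C:5]2(F)F)cc1`, holds a ring of three carbon atoms, C5, C6 and C7. In it, C5 still carries its two fluorine atoms and now has four neighbours. C6 keeps the benzene ring with its acetyl group, and C7 keeps the trifluoromethyl group, with the double bond between these two carbons inside the ring. Away from these atoms, the drawing stays the same on both sides: the acetyl group, the benzene ring and the carbon-fluorine bonds appear unchanged.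

The question for the path is how far C5-C6 and C5-C7 have each come at the saddle point.

A bond's progress is the share made of its change in Wiberg bond order from end to end of the path; the energies, electronic, in the gas phase, at B3LYP-D3(BJ)/def2-SVP, count from the complex of the two partners. 3.9 kcal/mol is the barrier, -54.1 kcal/mol the reaction energy. The saddle point in numbers: C5-C6 2.69 Å (bond order 0.18) and C5-C7 2.15 Å (bond order 0.27). There the two forming bonds have come 22% of their way on the mean; in its class, 112 steps computed alike, the median is 25% and eight of ten lie between 19% and 36%: this step lies inside that span. Halved at the median of their reaction energies, -65.7 kcal/mol, these steps show a median of 25% at the saddle points of the more downhill half and of 28% in the other half: in this class the bonds have come less far at the saddle points of the more downhill steps; this step is of the less downhill half. Its class beside two others computed alike, in the order of their median reaction energies; each gives that median and the median of how far the bonds have come at the saddle points: this step's own class, 112 steps: -65.7 kcal/mol, 25%; 38 steps of the kind a concerted [3,3] rearrangement of an O-allylic thiono compound to the S-allylic thiolo compound: -10.3 kcal/mol, 43%; 201 steps of the kind a loss of carbon dioxide from a 1,3,4-oxathiazol-2-one to a nitrile sulfide: +8.4 kcal/mol, 62%. Eight of ten or more of the steps of this step's class keep within 11 points of its median; allow for as much on a next step of the class; less far the more downhill that next step is.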